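How far along its path from reactant to product does the saddle point of the step `FC(F)(F)O/[CH:5]=[CH:3]\[CH2:7][O:6][CH:1]=[CH2:2]>>FC(F)(F)O[C@H:5]([CH2:2][CH:1]=[O:6])[CH:3]=[CH2:7]` lie, how does that go with the reaction energy, and where does this step stand among its like?

The reactant `[CH2:2]=[CH:1][O:6][CH2:7]/[CH:3]=[CH:5]\OC(F)(F)F` holds an open chain of six labelled atoms, in the order C2, C1, O6, C7, C3, C5. C5, at one end of that chain, bears a trifluoromethoxy group through its oxygen, along with one hydrogen, and it is doubly bonded to C3. C3 bears one hydrogen and stands next to C7, a methylene group. As drawn, the trifluoromethoxy group and C7 lie cis across the C3-C5 double bond. C7 is bonded to the ether oxygen O6. O6 links C7 to C1, which bears one hydrogen and is doubly bonded to C2. C2, at the other end of the chain, is a methylene end with two hydrogens. Among the six atoms, C5 is thus the one that bears a group other than hydrogen, and the three fluorines stand on a carbon outside the chain.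

The step drawn here, read from left to right, is a Claisen-type [3,3]-sigmatropic rearrangement of an allyl vinyl or allyl aryl ether, sulfide or amine.

In this step the two ends of the chain join: C2-C5 forms, a new carbon-carbon bond. O6-C7, the bond at the middle of the chain, breaks. C1-O6 rises to a double bond, and C1 becomes the carbonyl carbon of an aldehyde. C7-C3 rises to a double bond. C2-C1 drops to a single bond, and C3-C5 drops to a single bond as well. The product `[CH2:7]=[CH:3][C@@H:5]([CH2:2][CH:1]=[O:6])OC(F)(F)F` is an open-chain aldehyde. In it C2 is a methylene group between C1 and C5, and C5 carries the trifluoromethoxy group, one hydrogen, C2 and C3. C3 and C7 make up a vinyl group on C5, with C7 as its methylene end. C5, doubly bonded in the reactant, is a stereocentre in the product, drawn with one configuration. At the saddle point the six reacting atoms form a ring in the shape of a boat.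

Counted from the minimum at the reactant end of the path, the energies are electronic, at B3LYP-D3(BJ)/def2-SVP in the gas phase; how far a bond has come is measured by the share made of its change in Wiberg bond order from end to end of the path. The step has a barrier of 34.0 kcal/mol and a reaction energy of -13.5 kcal/mol. The saddle point has C2-C5 at 2.43 Å (bond order 0.29) and O6-C7 at 2.03 Å (bond order 0.35). There the two forming and breaking bonds have come 46% of their way on the mean; in its class, 2,117 steps computed alike, the median is 44% and eight of ten lie between 37% and 54%: this step lies inside that span. Of these steps the half with a reaction energy of -16.3 kcal/mol or under has its saddle points at a median of 41%, the other half at 46%: in this class the bonds have come less far at the saddle points of the more downhill steps; this step is of the less downhill half. Three classes, computed alike and ordered by their median reaction energies, each with that median and, behind it, the median of how far the bonds have come at its saddle points: a 1,3-dipolar cycloaddition of an azimine to an alkyne, 158 steps: -51.5 kcal/mol, 30%; this step's class, 2,117 steps: -16.3 kcal/mol, 44%; an electrocyclic ring opening of a cyclobutenone to a vinylketene, 632 steps: -1.5 kcal/mol, 59%. In this step's class the bonds have come within 10 points of the class's median in eight of ten or more of the steps: so much to allow for on a next step of the class; less far the more downhill that next step is.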